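How high is the barrier when para-methoxyphenyl azide meets methylcyclopropene, and what does this step tell me about a further reaction of its class?

Let us start with the groups on and next to the reacting atoms, all of which can be read from the drawing: `COc1ccc([N:2]=[N+:1]=[N-:5])cc1.C[C:9]1=[CH:6]C1>>COc1ccc([N:2]2[N:1]=[N:5][C@:9]3(C)C[C@H:6]23)cc1`.

The step drawn here, read from left to right, is a 1,3-dipolar cycloaddition of an azide to an alkene.

Take the azide. Its chain of three nitrogens runs N2, N1, N5. N2 is bonded to a carbon of a benzene ring, and a methoxy group stands para to that carbon. N1 is the middle nitrogen and carries the formal positive charge. N5 is the end nitrogen, carries the formal negative charge and bears no further group. N2-N1 and N1-N5 are both drawn as double bonds.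

Now the alkene. It is a cyclopropene, a ring of three carbons: C9, C6 and one unlabelled methylene carbon. The ring double bond is C6-C9. C9 bears a methyl group, C6 bears one hydrogen, and the methylene carbon is bonded to both of them.

Two bonds form between the molecules. N2-C6 joins the nitrogen that bears the aryl ring to the carbon that bears the hydrogen. N5-C9 joins the end nitrogen to the carbon that bears the methyl group. C6-C9 drops to a single bond, and N2-N1 drops to a single bond. N1-N5 is drawn double on both sides of the arrow. At the saddle point, N2, N1, N5, C9 and C6 form a ring of five atoms.

The product has a new five-membered ring of three nitrogens and two carbons, fused to the three-membered ring along C6-C9, and it carries no formal charges.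

Counted from the separated molecules; in this class two molecules meet at the saddle point; all at B3LYP-D3(BJ)/def2-SVP, geometries and harmonic frequencies too, as ideal gases at 298.15 K and 1 atm each.

From electronic to Gibbs free energy a barrier adds three changes: zero-point energy, thermal enthalpy, and entropy times minus the temperature.

This reaction's barrier: 10.4 kcal/mol in electronic energy, 23.3 kcal/mol in free energy; the correction is +12.9 kcal/mol.

By itself the entropy term is +12.6 kcal/mol: two molecules that moved freely are one unit at the saddle point, and that motion is now vibration.

470 reactions of the class are counted: their median correction is +13.9 kcal/mol, and four of five run from +12.9 kcal/mol to +15.1 kcal/mol; here it lies at the lower end of that range.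

For a further reaction of the class: its electronic barrier plus 13.9 kcal/mol, margin 1.2 kcal/mol: enough in at least four of five counted reactions.

10.4 kcal/mol plus 13.9 kcal/mol makes 24.3 kcal/mol; computed: 23.3 kcal/mol; the gap, 1.0 kcal/mol, lies inside the margin.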